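In `C=C(C)[S:8]C.C[C:3](=[O:4])[O:6][OH:7]>>C=C(C)[S@:8](C)=[O:7].C[C:3]([OH:4])=[O:6]`, the bonds to be made are S8-O7 and H7-O4, and the bonds to be broken are O7-H7 and O7-O6. The step drawn here, read from left to right, is an oxidation of a sulfide or thiophene at sulfur by a peracid.

The sulfide is `C=C(C)[S:8]C`. Its sulfur, S8, carries two carbon groups: a methyl group on one side, and on the other an alkenyl carbon that bears a methyl group and is joined to a terminal methylene by a carbon-carbon double bond. That double bond stands unchanged on both sides of the arrow. The peracid is `C[C:3](=[O:4])[O:6][OH:7]`, peracetic acid. Read along its chain from the methyl group: C3 carries that methyl group, a double bond to O4 and a single bond to O6; O6 is joined to O7; and O7 carries H7. The oxygen that ends up on sulfur is O7, the outer oxygen of the chain.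

At O7 three changes meet: O7-O6 breaks, O7-H7 breaks, and S8-O7 forms. H7 moves within the peracid's own atoms, and H7-O4 forms at the oxygen that is double-bonded to C3 in the peracid. At C3 the two carbon-oxygen bonds swap roles: C3-O4 drops to a single bond and O6-C3 rises to a double bond. C3 keeps its methyl group throughout. The new molecules are the sulfoxide `C=C(C)[S@:8](C)=[O:7]`, with S8 now bearing O7 beside its methyl and alkenyl groups and drawn with a defined configuration, and acetic acid `CC(=O)O`.

Both barriers are electronic energies in the gas phase, counted from the separated molecules, on geometries from B3LYP-D3(BJ)/def2-SVP. From M06-2X/def2-TZVP to ωB97M-V/def2-TZVP this step's barrier goes from 18.4 kcal/mol to 15.4 kcal/mol: by -3.0 kcal/mol. That move has a median of -3.1 kcal/mol in its class (56 steps computed alike) and runs from -3.6 kcal/mol to -2.9 kcal/mol in eight of ten: this step lies inside that span. In eight of ten or more of these steps the class's median, added to the barrier at M06-2X/def2-TZVP, gave the barrier at ωB97M-V/def2-TZVP to within 0.5 kcal/mol: on a next step of the class computed alike allow for that much. Tried on this step: 15.3 kcal/mol expected, 15.4 kcal/mol found at ωB97M-V/def2-TZVP: off by 0.1 kcal/mol, inside the allowance.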